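A forecaster of this step had the drawn structures and the list of bonds that change, and it had no number from the calculation. The reaction as drawn is `C([c:1]1[cH:6][c:5]([nH]n1)C(NNC(=O)c1ccc(Cl)cc1)=O)(C)C.F[C:8](F)F>>Clc1ccc(cc1)C(NNC([C:5]1[C@@H:6]([C:1](=NN1)C(C)C)[C:8](F)(F)F)=O)=O`. In kind, the step is an attack of a small carbon radical at a ring carbon of a five-membered aromatic ring. In the substrate, C1 bears the isopropyl group, C5 bears the carbonyl side chain, and C6 lies between them with the only hydrogen on a ring carbon. C6-C8 forms as the new bond. C6-C5 and C1-C6 each drop to a single bond in the product, where C1 carries a double bond to nitrogen and C5 carries the unpaired electron.

The forecaster expected a cost from the loss of the aromatic ring, and it judged the new bond to the trifluoromethyl carbon strong enough to outweigh that cost. The forecaster pictured the radical as reactive and strongly electrophilic. It reasoned that C6 was the most electron-rich ring carbon, so polar effects should favour attack there. The forecaster thought the radical centre at C5 would be well stabilised between the ring nitrogen-hydrogen group and the amide carbonyl. The carbon-nitrogen double bond at C1 was thought to be a further gain. These features should lower the barrier. The amide group was thought to withdraw some electron density and temper the polar benefit. The forecaster reasoned that weak attraction between the radical and the substrate might lower the barrier a little further. From these points the forecaster inferred a value for the barrier from the separated species. The forecaster reasoned that such a barrier would make the transition state early, with the forming C6-C8 bond expected to remain long.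

Behind both energies and geometries stands OrbMol v2 (a neural network potential). Throughout, gas-phase electronic energy is meant, counted from the isolated molecules. The addition comes with a 2.3 kcal/mol barrier. The blind forecast of 3.0 kcal/mol for the barrier proved 0.7 kcal/mol too high. For the step as a whole, the computation returns a -24.8 kcal/mol reaction energy between the separated, relaxed molecules of both sides. The path was followed from one initial conformer.

The geometry comes next, beginning with the ring. The optimised structures have C6-C5 of length 1.38 Å at the path's start, a C6-C5 distance of 1.41 Å at the saddle and a C6-C5 distance of 1.50 Å at the path's end. The other ring bond shows C1-C6 at 1.41 Å at the path's reactant end, a C1-C6 distance of 1.44 Å in the transition structure and a C1-C6 distance of 1.53 Å at the end of the path. The new bond has a C6-C8 separation of 1.53 Å at the path's product end. The saddle point has C6-C8 at 2.21 Å at the saddle. The forecast of 2.35 Å for C6-C8 came out 0.14 Å too long. The potential was fitted to ωB97M-V/def2-TZVPD. The energy of the separated reactants was raised by four tenths of a kcal/mol, to match DFT on like steps.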